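In `Cl[C:3]([CH:2]=[C:8]=[O:4])=[O:7].[CH:9]#[CH:6]>>Cl[c:3]1[cH:2][c:8](=[O:4])[cH:6][cH:9][o:7]1`, two bonds have to be made, O7-C9 and C8-C6, and none has to be broken outright.

As drawn, from left to right, this step is a [4+2] cycloaddition of an alpha-oxoketene with an alkyne to a 4H-pyran-4-one.

What are the two molecules? One is a ketene: its central carbon C8 is double-bonded to O4 and to C2. C2 bears one hydrogen and is joined to C3, the carbon of an acid chloride group, which bears the chlorine and the carbonyl oxygen O7. The other is acetylene, with one hydrogen each on C9 and C6.

What do the new bonds close? A six-membered ring of O7, C3, C2, C8, C6 and C9.

Which bonds already present change as drawn? O7-C3 drops to a single bond, C3-C2 rises to a double bond and C2-C8 drops to a single bond. C9-C6 is a triple bond in acetylene and a double bond in the ring.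

The level is B3LYP-D3(BJ)/def2-SVP throughout, and the kind of energy is electronic; nothing was optimised in a solvent model: the gas-phase geometries are kept, and the energy in such a model is computed on them as they are; every barrier is taken from the separated molecules.

The barrier of this step is 16.7 kcal/mol in the gas phase, 17.9 kcal/mol in a conductor-like polarizable continuum model of toluene: a change of +1.2 kcal/mol.

Taking the 277 counted steps of the class together, the median of the shifts is +1.4 kcal/mol, and +0.8 kcal/mol to +1.8 kcal/mol is the span of eight in ten; this step belongs to those counted and lies within that span.

When a further step of the class is taken up, the barrier in the conductor-like model of toluene is estimated as the one in the gas phase plus 1.4 kcal/mol, the margin being 0.6 kcal/mol, the farthest that the span runs from its median; the margin is as wide as the shift scatters in the class and says nothing of a model's accuracy.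

Taking this step as the case, 16.7 kcal/mol plus 1.4 kcal/mol is 18.1 kcal/mol, while the conductor-like model of toluene gives 17.9 kcal/mol, so that 0.2 kcal/mol lies between the two, inside the margin; the barrier in the gas phase, left as it is, lies 1.2 kcal/mol from the value computed in the conductor-like model of toluene. With the geometries unchanged, a better level, ωB97M-V/def2-TZVP, gives this step a gas-phase barrier of 24.2 kcal/mol.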